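`CC(=O)[C:4]#[N+:8][S-:6].Fc1cccc([CH:9]=[O:7])c1`

C4-C9 and S6-O7 have to be made in `CC(=O)[C:4]#[N+:8][S-:6].Fc1cccc([CH:9]=[O:7])c1>>CC(=O)[C:4]1=[N:8][S:6][O:7][C@H:9]1c1cccc(F)c1`. C4 carries the acetyl group, N8 bears the formal positive charge and S6 the formal negative one, and C9 is the aldehyde carbon on the fluorinated ring. C9-O7 drops to a single bond. C4-N8 is drawn triple on the left and double on the right. The product holds a five-membered ring, and its formal charges are gone.

The step drawn here, read from left to right, is a 1,3-dipolar cycloaddition of a nitrile sulfide to a carbonyl group. This way round is one of two ways in which these two partners could add; calculation alone does not settle which way such partners take in an experiment.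

What, then, is the barrier of this step? From which point is it counted, and at which level? Does the number move once a surrounding medium enters the calculation?

Any energy needs a convention, and this one serves for all that comes: unless the sentence names something else, read every energy as electronic energy at ωB97M-V/def2-TZVP on geometries from B3LYP-D3(BJ)/def2-SVP in the gas phase and every barrier as measured from the separated molecules. In the calculation the step faces a barrier that comes to 14.2 kcal/mol above the separated molecules, in electronic energy at ωB97M-V/def2-TZVP//B3LYP-D3(BJ)/def2-SVP in the gas phase.

Is the separated pair the sole place to start from? The two partners also form a complex at the reactant end of the path, and that minimum is a starting point of its own. Counted from there, the same saddle point stands at a barrier that comes to 21.9 kcal/mol above the complex of the two partners, in electronic energy at ωB97M-V/def2-TZVP//B3LYP-D3(BJ)/def2-SVP in the gas phase.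

How far apart do the two zeros lie at the level of the geometries? The answer comes from the geometry's own energies. Counted from the complex of the two partners the barrier in electronic energy at B3LYP-D3(BJ)/def2-SVP in the gas phase is 10.1 kcal/mol higher than counted from the separated molecules. Keep basis-set superposition in mind: with a double-zeta basis, partners that sit close use each other's basis functions, so the complex and the saddle point both come out a few kcal/mol too low relative to the separated molecules.

That settles the zero, and the separated molecules serve as the zero from here on. The next question concerns the level, with the structures held fixed. What does each level make of the one saddle point? Level after level on the same structures (the saddle point and the minima on both sides, from B3LYP-D3(BJ)/def2-SVP), the barrier in electronic energy above the separated molecules in the gas phase reads 9.9 kcal/mol at B3LYP-D3(BJ)/def2-SVP, 19.0 kcal/mol at B3LYP/6-31G(d), 10.4 kcal/mol at PBE0-D3(BJ)/def2-TZVP, 16.6 kcal/mol at ωB97X-D/def2-TZVP and 14.2 kcal/mol at ωB97M-V/def2-TZVP.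

Each of these can also be held against the level that produced the geometries. Taken one at a time, set against B3LYP-D3(BJ)/def2-SVP, B3LYP/6-31G(d)//B3LYP-D3(BJ)/def2-SVP raises the barrier, counted from the separated molecules, by 9.1 kcal/mol; both barriers are in electronic energy in the gas phase. Next, set against B3LYP-D3(BJ)/def2-SVP, PBE0-D3(BJ)/def2-TZVP//B3LYP-D3(BJ)/def2-SVP moves the barrier, counted from the separated molecules, by 0.5 kcal/mol: the two values count as about the same; both barriers are in electronic energy in the gas phase. Then, set against B3LYP-D3(BJ)/def2-SVP, ωB97X-D/def2-TZVP//B3LYP-D3(BJ)/def2-SVP raises the barrier, counted from the separated molecules, by 6.7 kcal/mol; both barriers are in electronic energy in the gas phase.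

What does a surrounding medium do to the count? The calculation has two continuum treatments for each of two solvents. With the polarizable continuum of the one solvent, at B3LYP-D3(BJ)/def2-SVP, in electronic energy, a conductor-like polarizable continuum model of acetonitrile in place of the gas phase raises the barrier, counted from the separated molecules, by 2.9 kcal/mol. With its second treatment, at B3LYP-D3(BJ)/def2-SVP, in electronic energy, the SMD (solvation model based on density) continuum model of acetonitrile in place of the gas phase raises the barrier, counted from the separated molecules, by 3.6 kcal/mol. Turning to the other solvent, at B3LYP-D3(BJ)/def2-SVP, in electronic energy, a conductor-like polarizable continuum model of toluene in place of the gas phase raises the barrier, counted from the separated molecules, by 1.5 kcal/mol. Its second treatment completes the set: at B3LYP-D3(BJ)/def2-SVP, in electronic energy, the SMD (solvation model based on density) continuum model of toluene in place of the gas phase raises the barrier, counted from the separated molecules, by 2.7 kcal/mol.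

Where does the step lead, once the ring has closed?

The step has a reaction energy of -7.4 kcal/mol between the minima at the two ends of the path, in electronic energy at B3LYP-D3(BJ)/def2-SVP in the gas phase. The same path shows a reaction energy of -22.3 kcal/mol between the minima at the two ends of the path, in electronic energy at ωB97M-V/def2-TZVP//B3LYP-D3(BJ)/def2-SVP in the gas phase.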